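On seeing the structures, the forecaster thought of charge. The two sides of the step are `C([C@H]1CCOC1)[N:6]([C@@H]1Cc2cc(NC(=O)c3c(-c4ccc(cc4)C(F)(F)F)c(ccc3)C)ccc2C1)CCC[CH2:3][Br:7]>>[C@H]1(COCC1)C[N+:6]1(CCC[CH2:3]1)[C@@H]1Cc2cc(ccc2C1)NC(c1c(c(C)ccc1)-c1ccc(C(F)(F)F)cc1)=O.[Br-:7]`. As drawn, the step is a cyclisation in which an amine displaces bromide from its own chain.

What can be read off the drawing? On the left everything is neutral, and N6 carries the four-carbon chain that ends in C3 and Br7. On the right N6 bears a positive charge and Br7 stands alone as bromide. The cation there holds a further five-membered ring, absent from the reactant. N6-C3 forms and C3-Br7 breaks.

How high should the barrier be? The forecaster reasoned that charge separating in the gas phase would push the barrier up. The new ring should cost little to close, since only a few rotations would be frozen and no separate partners would need to be brought together. The secondary indane carbon and the branched group on N6 should raise the cost of reaching a five-coordinate carbon somewhat. The tether should also bend the attack away from a straight line, at a small extra cost. The forecaster expected the primary carbon C3 to be unhindered. The forecaster judged these effects against each other and committed to a single figure.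

How long should the two changing bonds be at the saddle point? The forecaster reasoned that charge separation in the gas phase would need a C3-Br7 bond stretched a good deal. N6-C3 should be fairly advanced because the ring tether would keep the nitrogen close.

What does the calculation say about the barrier? Structures and energies rest on OrbMol v2, a neural network potential. Barriers count from the minimum on the reactant side, as gas-phase electronic energy. The climb comes out as a barrier of 24.5 kcal/mol. The blind guess of 23.0 kcal/mol for the barrier was 1.5 kcal/mol too low. The path started from a single initial conformer.

And what separates the two sides of the step in energy? The step as drawn carries a 2.7 kcal/mol reaction energy, between the minima at either end, the products staying together as an ion pair.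

What do the two changing bonds look like in terms of bond order? GFN2-xTB provided the bond orders, of Wiberg's kind. The computed structure carries an N6-C3 bond order of 0.34 in the transition structure, beside a C3-Br7 bond order of 0.54.

How long is C3-Br7, the bond that breaks? The calculation places C3-Br7 at 1.95 Å at the reactant end and C3-Br7 at 2.52 Å at the transition state. The guess of 2.50 Å for C3-Br7 was 0.02 Å too short.

What of the new bond, N6-C3? The optimised structures have an N6-C3 distance of 2.02 Å at the saddle and N6-C3 at 1.53 Å at the path's product end. The blind guess of 2.08 Å for N6-C3 at the saddle came out 0.06 Å too long. The potential approximates ωB97M-V with def2-TZVPD. The reaction energy is uphill only because nothing solvates the ions in the gas phase: in a polar solvent such a ring closure runs downhill, to the ammonium salt.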